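Groups on and next to the reacting atoms can be read straight off the drawn reaction, `c1cncc([C:10]([CH:2]=[C:7]=[O:8])=[O:3])c1.CO[C:1]#[CH:9]>>CO[c:1]1[o:3][c:10](-c2cccnc2)[cH:2][c:7](=[O:8])[cH:9]1`. As drawn, from left to right, this step is a [4+2] cycloaddition of an alpha-oxoketene with an alkyne to a 4H-pyran-4-one. In the oxoketene `[O:8]=[C:7]=[CH:2][C:10](=[O:3])c1cccnc1`, C10 is a ketone carbon: it carries the carbonyl oxygen O3 and a pyridine ring, joined through a ring carbon that is separated from the ring nitrogen by one carbon atom. C10 is also bonded to C2, which bears one hydrogen and is double-bonded to the ketene carbon C7; C7 in turn carries O8. The second molecule, `[CH:9]#[C:1]OC`, is an alkyne with a triple bond between C1 and C9. C1 carries a methoxy group, whose oxygen is bonded directly to the alkyne carbon, and C9 carries a hydrogen. The reacting atoms of the oxoketene are O3 and C7, the ends of the four-atom chain O3, C10, C2, C7; those of the alkyne are C1 and C9. Two bonds form: O3-C1 joins the carbonyl oxygen to the methoxy-bearing carbon, and C7-C9 joins the ketene carbon to the hydrogen-bearing alkyne carbon. O3-C10 drops to a single bond, C2-C7 drops to a single bond, and C10-C2 rises to a double bond. C1-C9 drops to a double bond. The ring of the product `CO[c:1]1[cH:9][c:7](=[O:8])[cH:2][c:10](-c2cccnc2)[o:3]1` has six members, five carbons and O3; O3 stands between the carbon with the methoxy group and the carbon with the pyridine ring, and C7 lies opposite O3. The level is B3LYP-D3(BJ)/def2-SVP throughout, and the kind of energy is electronic; as its zero a barrier has the separated molecules; nothing was optimised in a solvent model: the gas-phase geometries are kept, and the energy in such a model is computed on them as they are. In the gas phase this step's barrier is 3.0 kcal/mol; in a conductor-like polarizable continuum model of toluene it is 4.4 kcal/mol; that makes a shift of +1.4 kcal/mol. Looking at all 277 counted steps of this class, the median shift of the barrier is +1.4 kcal/mol; eight of ten lie between +0.8 kcal/mol and +1.8 kcal/mol; this step, itself counted, lies within that span. Turning to a further step of this class, add 1.4 kcal/mol to the value in the gas phase, and the result estimates that step's barrier in the conductor-like model of toluene, the margin being 0.6 kcal/mol, the span's greatest distance from the median; the margin is on the shift alone, not on how true the continuum model is. For the step at hand, 3.0 kcal/mol plus 1.4 kcal/mol gives 4.4 kcal/mol, the very value computed in the conductor-like model of toluene, to the tenth; had nothing been added, 1.4 kcal/mol would lie between the two.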